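Let us take this slowly and begin at the reactant end of the path, with both molecules on the board and every bond as drawn: `CC(=O)/[CH:5]=[N+:6](/C)[O-:1].C[C:4]#[C:9]c1ccccn1>>CC(=O)[C@@H:5]1[N:6](C)[O:1][C:4](C)=[C:9]1c1ccccn1`.

Take the left-hand molecule. C5 carries a hydrogen and an acetyl group, and a double bond joins it to N6. N6 holds a positive formal charge, a methyl group and O1, and O1 holds the negative formal charge. Now the second molecule. C4 and C9 share a triple bond, C4 carries a methyl group, and C9 carries a pyridine ring through the ring carbon next to the ring nitrogen.

On the right-hand side, C5 is bonded to C9 and O1 is bonded to C4, so two bonds form: C5-C9 and O1-C4. We can walk around the new ring with a finger: C5 to N6, N6 to O1, O1 to C4, C4 to C9, and C9 back to C5. That makes five ring atoms. C5-N6 drops to a single bond. C9-C4 is drawn triple on the left and double on the right. The right-hand structure carries no formal charges, and C5 now has four different groups on it.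

The step drawn here, read from left to right, is a 1,3-dipolar cycloaddition of a nitrone to an alkyne.

Two conventions go on the board. Here the level is B3LYP-D3(BJ)/def2-SVP in the gas phase, energies are told in electronic energy and a barrier is measured from the complex of the two partners, save where something else is named. The bond orders are of Wiberg's kind, in the IAO basis. The path runs in one stage.

Where does the transition state lie? 42% of the stretch of the path in which the bonds change lies before the transition state. How high does the energy stand there? The calculation finds an 18.5 kcal/mol barrier above the complex of the two partners, in electronic energy at B3LYP-D3(BJ)/def2-SVP in the gas phase. Beside it stands a 19.1 kcal/mol barrier above the complex of the two partners, in electronic energy at ωB97M-V/def2-TZVP//B3LYP-D3(BJ)/def2-SVP in the gas phase.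

How far have the two forming bonds come at the transition state? At the transition state the two forming bonds stand, on average, at 32% of their change in bond order; under 40% counts as early and over 60% as late, so it is early; the per cent of the stretch measures something else, the place on the way. In the optimised structure the reacting atoms form a ring of five atoms, and the carbonyl group on C5 is s-trans: its oxygen stands on the side of its bond to C5 away from the double bond C5-N6.

Now the atoms to watch are C5 and C9, and O1 and C4. 51% of the way along the stretch of the path in which the bonds change, the electronic energy at B3LYP-D3(BJ)/def2-SVP in the gas phase lies 17.4 kcal/mol above the complex of the two partners; C5-C9 measures 2.09 Å (bond order 0.43), O1-C4 measures 1.95 Å (0.46).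

We stay with C5-C9 and O1-C4. 98% of the way along that stretch, the energy lies at -21.9 kcal/mol; C5-C9 measures 1.58 Å (bond order 0.92), O1-C4 measures 1.42 Å (0.99). The path goes on beyond the point at 98% of that stretch: the energy there is still 14.4 kcal/mol above the minimum at the product end of the path. The calculation gives a reaction energy that comes to -36.3 kcal/mol between the minima at the two ends of the path, in electronic energy at B3LYP-D3(BJ)/def2-SVP in the gas phase.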